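`COC(=O)[C@H:6](C)[C:9](=O)[N:8]=[N+:3]=[N-:2]>>COC(=O)[C@H:6](C)[N:8]=[C:9]=O.[N:3]#[N:2]`

`CC(C)O[C@H:6](C)[C:9](=O)[N:8]=[N+:3]=[N-:2]>>CC(C)O[C@H:6](C)[N:8]=[C:9]=O.[N:3]#[N:2]`

The pair shown is made of two reactions of a single class: from left to right as drawn, a Curtius rearrangement each time.

The methoxycarbonyl member and the isopropoxy member share one reacting core. On the left-hand side of each stands a single molecule, an acyl azide: the carbonyl carbon C9 is bonded to C6 and carries the azide chain N8, N3, N2, while C6 bears a methyl group and a hydrogen. On the right-hand side of each stand two molecules, an isocyanate and dinitrogen, the latter made up of N3 and N2. The drawings differ between the two sides in the same way for both members. C6-N8 forms, a bond that the left-hand side does not have. C6-C9 breaks, and N8-N3 breaks. C9-N8, drawn single on the left-hand side, rises to a double bond, and N3-N2, drawn double on the left-hand side, is drawn triple on the right-hand side. The one group that is changed stands on C6: a methoxycarbonyl group, bonded through its carbonyl carbon, in the methoxycarbonyl member, and an isopropoxy group, bonded through its oxygen, in the isopropoxy member. On the left-hand side this group stands on C6, an atom whose bonds change, next to C9. On the right-hand side it stands on C6 again, next to N8.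

The four reaction energies are computed at B3LYP-D3(BJ)/def2-SVP for the gas phase; right-hand side less left-hand side, taken between the separate, relaxed molecules of the two sides: that is either member's reaction energy; the four numbers rest on the structures optimised at B3LYP-D3(BJ)/def2-SVP, on which the harmonic frequencies are computed at the same level; lower means further towards the negative; at 1.0 kcal/mol or less apart, two reaction energies are too close to call; each free energy is that of ideal gases at 1 atm and 298.15 K; where one molecule becomes two, vibration is traded for the free motion of a further molecule, and the entropy so gained puts the reaction energy in free energy below the electronic one.

In electronic energy, -45.2 kcal/mol is computed as the reaction energy of the methoxycarbonyl member, -49.5 kcal/mol as that of the isopropoxy member; the isopropoxy member's reaction energy is the lower of the two, by 4.3 kcal/mol.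

The methoxycarbonyl member has a reaction energy of -57.2 kcal/mol in free energy, the isopropoxy member one of -62.2 kcal/mol; the isopropoxy member's reaction energy is the lower of the two, by 5.0 kcal/mol.

The difference, the isopropoxy member's reaction energy less the methoxycarbonyl member's, is itself a reaction energy: that of a formal exchange, the isopropoxy member's reaction run forwards and the methoxycarbonyl member's run backwards.

Between electronic energy and free energy the shifts in reaction energy are -12.0 kcal/mol for the methoxycarbonyl member, -12.7 kcal/mol for the isopropoxy member; the difference was -4.3 kcal/mol and becomes -5.0 kcal/mol: a change of 0.7 kcal/mol.

From 203 reactions of this class 297 pairs were formed and counted: by size, reaction energies shift by 12.7 kcal/mol in the median and differences change by 0.4 kcal/mol; eight in ten differences change by no more than 0.8 kcal/mol; of 148 pairs with a lower member in electronic energy, that member is still the lower in free energy in 126, the other one in none, and the call is too close in 22; this pair is part of that count.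

For a pair of the class that was not counted, the difference in electronic energy is kept as the estimate in free energy, with 0.8 kcal/mol either way covering eight cases out of ten; the ranking is kept in 126 of 148 ranked pairs; for a single reaction energy the median shift is 12.7 kcal/mol, two times the difference's 0.4 kcal/mol or more; agreement between the two settings is counted; the accuracy of the harmonic treatment is a separate matter.

Carried over unchanged, this pair's difference would be off by 0.7 kcal/mol, within the 0.8 kcal/mol allowed; the isopropoxy member stays the lower member, in electronic energy and in free energy.

How often such an estimate holds was counted on some computed cases of the class; for further cases it may hold less often.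

The electronic reaction energies are better taken from ωB97M-V/def2-TZVP, which on the same geometries gives -54.7 kcal/mol for the methoxycarbonyl member and -58.8 kcal/mol for the isopropoxy member.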